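`C/[CH:9]=[CH:2]/[CH-:3][N+:8]#[C:6]c1ccc([N+](=O)[O-])cc1>>C[C@@H:9]1[CH:2]=[CH:3][N:8]=[C:6]1c1ccc([N+](=O)[O-])cc1`

`C/[CH:9]=[CH:2]/[CH-:3][N+:8]#[C:6]c1ccccc1>>C[C@@H:9]1[CH:2]=[CH:3][N:8]=[C:6]1c1ccccc1`

Read from left to right, both reactions drawn here are of one class: each is a 1,5-electrocyclisation of a C-vinyl nitrile ylide.

The single change between the two structures is the group on C6: a 4-nitrophenyl ring in the 4-nitrophenyl member, a plain phenyl ring in the phenyl member. That group stands directly on an atom that gains a bond in the reaction. The nitro group of the 4-nitrophenyl member lies on the ring carbon opposite the one bonded to C6, outside the set of reacting atoms. Everything else is common to the two reactants. Each is an open chain in which a methyl group sits on C9, C9 is double-bonded to C2, C2 is joined to C3, C3 is joined to N8, and N8 is triple-bonded to C6. The formal negative charge is drawn on C3 and the formal positive charge on N8. As drawn, C6-C9 is the new bond that closes the ring, joining the two ends of the chain, and no bond breaks. C2-C9 drops to a single bond, and C3-C2 rises to a double bond. C6-N8 is drawn triple in each reactant and double in each product. Each product is a neutral five-membered ring with one nitrogen atom. In that ring, C9 is a saturated carbon bearing the methyl group and one hydrogen, drawn with one configuration in both products, and C6 bears the group that differs.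

The level B3LYP-D3(BJ)/def2-SVP and the gas phase apply to every barrier here; which barrier is the lower is said only for gaps over 1.0 kcal/mol; each structure is optimised at B3LYP-D3(BJ)/def2-SVP, and the harmonic frequencies are computed on it at the same level; the zero of both barriers is the reactant at its lowest located minimum; 298.15 K and 1 atm, ideal gas, are the conditions of the free energies.

For the 4-nitrophenyl member the barrier in electronic energy is 12.5 kcal/mol, for the phenyl member it is 12.0 kcal/mol; the gap, 0.5 kcal/mol, is too close to call.

In free energy, the 4-nitrophenyl member has a barrier of 14.4 kcal/mol and the phenyl member one of 13.2 kcal/mol: the phenyl member has the lower barrier, by 1.2 kcal/mol.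

From electronic energy to free energy the 4-nitrophenyl member's barrier moves by +1.9 kcal/mol and the phenyl member's by +1.2 kcal/mol; the gap between the two, counted as the phenyl member's barrier less the 4-nitrophenyl member's, changes from -0.5 kcal/mol to -1.2 kcal/mol, by 0.7 kcal/mol.

Across 117 counted pairs of 104 reactions in this class, by size, the median move is 0.8 kcal/mol for a barrier and 0.4 kcal/mol for a gap, and eight gaps of ten move by 1.2 kcal/mol or less; of the 58 pairs whose gap is called in electronic energy, the order in free energy is the same in 43, the reverse in 1 and too close to call in 14; this pair is among those counted.

When a further pair of the class is taken up, take the gap in electronic energy as the estimate of the gap in free energy, usually to within 1.2 kcal/mol; a barrier by itself moves by 0.8 kcal/mol in the median, at least twice as far as a gap (0.4 kcal/mol); these numbers leave aside how near the harmonic treatment comes to the truth.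

Here the gap moves by 0.7 kcal/mol, which is within the allowance of 1.2 kcal/mol; in electronic energy the two are too close to call; in free energy the phenyl member has the lower barrier.

How often such an estimate holds was counted on some computed cases of the class; for further cases it may hold less often.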